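In `COc1ccc(C[S:4][O:2][CH2:9][C:1]#[CH:5])cc1>>COc1ccc(C[S@:4]([CH:5]=[C:1]=[CH2:9])=[O:2])cc1`, the bond to be made is C5-S4 and the bond to be broken is C9-O2. As drawn, from left to right, this step is a [2,3]-sigmatropic rearrangement of a propargylic sulfenate to an allenyl sulfoxide. The reactant `[CH:5]#[C:1][CH2:9][O:2][S:4]Cc1ccc(OC)cc1` is a molecule in which a sulfur atom, S4, is joined by single bonds to two partners: O2 and the benzylic methylene carbon of a para-methoxybenzyl group. O2 in turn carries a propargyl group through C9, a methylene carbon bonded to C1. C1 is the internal carbon of a carbon-carbon triple bond, and C5 is its terminal carbon, with one hydrogen. The product `[CH2:9]=[C:1]=[CH:5][S@:4](=[O:2])Cc1ccc(OC)cc1` is a sulfoxide: S4 bears O2, the benzylic carbon and C5, and it is drawn as a stereocentre with one definite configuration. C5, C1 and C9 now make up an allene, with C1 at its centre, C9 as its methylene end and C5 as the carbon bonded to sulfur. O2-S4 rises to a double bond, C1-C9 rises to a double bond, and C5-C1, a triple bond in the reactant, is a double bond in the product. The reacting atoms S4, O2, C9, C1 and C5 form a ring of five atoms at the transition state. The geometries come from B3LYP-D3(BJ)/def2-SVP and stay the same at both levels; electronic energies in the gas phase are used throughout; reaction energies are differences between the reactant and the product, each at its lowest located minimum. This step's reaction energy is 1.8 kcal/mol at B3LYP-D3(BJ)/def2-SVP and -4.9 kcal/mol at ωB97M-V/def2-TZVP: the reaction energy shifts by -6.7 kcal/mol; the reaction energy's sign turns between the two levels. Over 89 counted steps of this class, the shift has its median at -7.8 kcal/mol; -9.2 kcal/mol to -6.7 kcal/mol holds eight of ten; this step, one of those counted, lies at the upper end of that span. Given a further step of the class, the class's rule gives its reaction energy at ωB97M-V/def2-TZVP as the one at B3LYP-D3(BJ)/def2-SVP less 7.8 kcal/mol, usually to within 1.4 kcal/mol, as far as that span reaches from the median; such a margin covers the move from one level to the other and says nothing of the error left at the second. On this step: 1.8 kcal/mol less 7.8 kcal/mol gives -6.0 kcal/mol, against -4.9 kcal/mol at ωB97M-V/def2-TZVP; 1.1 kcal/mol apart, inside the margin.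

How often such an estimate holds was counted on some computed cases of the class; for further cases it may hold less often.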